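Start with the two drawings, `[CH2:2]=[CH:8]/[CH:6]=[CH:1]\[CH:5]=[CH:9]/[CH2:3]C(OC)OC` and `[CH2:2]=[CH:8]/[CH:6]=[CH:1]\[CH:5]=[CH:9]/[CH2:3]C(N)=O`. Both are the same chain of seven carbons with three double bonds, and C3 is its saturated end. C3 carries the group that varies: a dimethoxymethyl group in one member and a carbamoyl group in the other. The change therefore sits directly on an atom that loses a bond. At the far end of the chain is C2, a methylene end with nothing else on it.

The drawn step moves H3 from one end to the other. H3-C3 breaks and H3-C2 forms. Along the chain, C3-C9, C5-C1 and C6-C8 each rise to a double bond, while C9-C5, C1-C6 and C8-C2 each drop to a single bond. In the products C3 is a doubly bonded carbon that still holds its group, and C2 has become a methyl end.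

From the structures alone, the forecaster reasoned that C3 would flatten on the way to the transition state and that the carbonyl of the carbamoyl group would then begin to conjugate with the growing chain. It thought that this overlap should pull that member's barrier down. The forecaster reasoned that the saturated carbon of the dimethoxymethyl group could offer nothing of the kind. In the forecaster's view that member would behave like an ordinary alkyl-substituted chain. The forecaster expected the carbamoyl member to have the lower barrier. It guessed a size for the gap as well.

Barriers are counted from the reactant at its lowest located minimum; unless something else is named they are given in electronic energy, in the gas phase, at ωB97M-V/def2-TZVP//B3LYP-D3(BJ)/def2-SVP. Concerning the order of the two members in the calculation, the blind forecast that the carbamoyl member would have the lower barrier holds: the barrier in electronic energy above the reactant at its lowest located minimum at ωB97M-V/def2-TZVP//B3LYP-D3(BJ)/def2-SVP in the gas phase for the dimethoxymethyl member, 26.8 kcal/mol, is higher than that for the carbamoyl member, 25.7 kcal/mol. The blind forecast of 3.0 kcal/mol for the gap by which the carbamoyl member would lie below the other, both barriers taken in electronic energy above the reactant at its lowest located minimum at ωB97M-V/def2-TZVP//B3LYP-D3(BJ)/def2-SVP in the gas phase, came out 1.9 kcal/mol too large, which counts as a hit. Set side by side, the barrier in electronic energy above the reactant at its lowest located minimum at ωB97M-V/def2-TZVP//B3LYP-D3(BJ)/def2-SVP in the gas phase of the dimethoxymethyl member lies 1.1 kcal/mol above that of the carbamoyl member.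

Now the transition states. The group sits on C3, and the bond to ask about is H3-C3, the one that breaks at that carbon. Then comes H3-C2, the one that forms at the far end of the chain. By bond order is meant the Wiberg bond order in the IAO basis, at B3LYP-D3(BJ)/def2-SVP. In the optimised structure, H3-C2 at the transition state of the dimethoxymethyl member, 1.37 Å, and H3-C3, 1.36 Å, are about the same. Bond by bond, H3-C3 and H3-C2 are about equally far along at the transition state of the dimethoxymethyl member, and at the transition state of the carbamoyl member, H3-C3 and H3-C2 are about equally far along. Setting the two structures against each other, the two members are about the same in the H3-C2 distance, the H3-C3 distance, the mean share of their change in bond order that the two forming and breaking bonds have made and the synchronicity, all at the transition state. As for the place of the saddle point on the path, the transition state is central in both members.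

That leaves the far side of the step, the two products. Where the step ends, the reaction energy in electronic energy between the separate, relaxed molecules of the two sides at ωB97M-V/def2-TZVP//B3LYP-D3(BJ)/def2-SVP in the gas phase for the dimethoxymethyl member, -0.9 kcal/mol, is higher than that for the carbamoyl member, -3.2 kcal/mol. The same two transition states also carry a second barrier each: the barrier in electronic energy above the reactant at its lowest located minimum at B3LYP-D3(BJ)/def2-SVP in the gas phase for the dimethoxymethyl member, 20.3 kcal/mol, is higher than that for the carbamoyl member, 18.9 kcal/mol.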